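`C1CC(/[N:5]=[CH:2]/[C:6]2=[C:8]([CH3:7])CCC2)C1>>C1CC([NH:5]/[CH:2]=[C:6]2/CCC[C:8]2=[CH2:7])C1`

`Clc1ccccc1/[N:5]=[CH:2]/[C:6]1=[C:8]([CH3:7])CCC1>>Clc1ccccc1[NH:5]/[CH:2]=[C:6]1/CCC[C:8]1=[CH2:7]`

Taken from left to right as drawn, each of the two reactions is a [1,5] sigmatropic shift of hydrogen from a methyl group, cis to the imine carbon and facing the lone pair of nitrogen, to the nitrogen of a 1-azadiene, giving a dienamine.

One change separates the two structures: the group on N5 is cyclobutyl in the cyclobutyl member and 2-chlorophenyl in the 2-chlorophenyl member. On the left-hand side of each reaction stands the azadiene: N5 is double-bonded to C2, C2 is single-bonded to C6, and C6 is double-bonded to C8, with C6 and C8 both in the same carbon ring. C8 carries the methyl carbon C7, and H7 is one of the three hydrogens on C7. On the right-hand side stands the dienamine, with the former H7 on N5 and C7 as a terminal methylene on the ring.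

In both members, H7-N5 is the new bond and H7-C7 is lost. C7-C8 rises to a double bond, and so does C6-C2. C8-C6 drops to a single bond, and so does C2-N5.

The changed group is bonded directly to N5, an atom whose bonds change, on the left-hand side and on the right-hand side alike. On the right-hand side, N5 holds three bonds: to that group, to the former H7 and to C2. C2 is one atom along from N5, and C6, C8 and C7 stand further off from the group. The cyclobutyl group is a four-membered carbon ring. The 2-chlorophenyl group is a six-membered ring with chlorine on the carbon next to its point of attachment.

The four reaction energies are computed at B3LYP-D3(BJ)/def2-SVP for the gas phase; both reaction energies are defined alike: the difference between the reactant and the product, each at its lowest located minimum, with the left-hand side subtracted; structures are not part of the comparison: reactants and products are those of B3LYP-D3(BJ)/def2-SVP, and so are the harmonic frequencies; lower means more negative or less positive, and a lower member is named only where the two differ by more than 1.0 kcal/mol; the conditions behind a free energy are an ideal gas at 1 atm for each molecule, and 298.15 K.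

The cyclobutyl member has a reaction energy of 6.7 kcal/mol in electronic energy, the 2-chlorophenyl member one of 1.8 kcal/mol; the difference comes to 4.9 kcal/mol, and the lower value belongs to the 2-chlorophenyl member.

The reaction energies in free energy are 7.8 kcal/mol (the cyclobutyl member) and 3.3 kcal/mol (the 2-chlorophenyl member), so that the 2-chlorophenyl member lies 4.5 kcal/mol lower.

The difference, the 2-chlorophenyl member's reaction energy less the cyclobutyl member's, is itself a reaction energy: that of a formal exchange, the 2-chlorophenyl member's reaction run forwards and the cyclobutyl member's run backwards.

The step from electronic energy to free energy changes the reaction energy of the cyclobutyl member by +1.1 kcal/mol and that of the 2-chlorophenyl member by +1.5 kcal/mol; the difference between the two changes by 0.4 kcal/mol, from -4.9 kcal/mol to -4.5 kcal/mol.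

For 146 counted pairs from 120 reactions of the class, the median shift of a reaction energy is 1.1 kcal/mol in size, the median change of a difference 0.5 kcal/mol; eight in ten differences change by 0.9 kcal/mol or less; a lower member can be named in electronic energy in 95 pairs: in free energy the same member is lower in 80, the other in none, and the call is too close in 15; this pair is one of the pairs counted for the class.

For one more pair from the class, take the difference in free energy to be its value in electronic energy: within 0.9 kcal/mol of that value eight times out of ten; the ranking is kept in 80 of 95 ranked pairs; one reaction energy alone shifts by 1.1 kcal/mol in the median, at least double the 0.5 kcal/mol of a difference; whether the harmonic treatment is right in itself, these counts do not say.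

For this pair the rule is off by 0.4 kcal/mol, a miss within the 0.9 kcal/mol that covers eight pairs in ten; the ranking is the same both times: the 2-chlorophenyl member lies lower in electronic energy and in free energy.

How often such an estimate holds was counted on some computed cases of the class; for further cases it may hold less often.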